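I start with what is drawn. One partner is `Cl[C:5](=[CH2:7])[CH:4]=[O:8]`. C5 carries the chlorine. C5 is double-bonded to the methylene C7 and single-bonded to the aldehyde carbon C4, which is double-bonded to O8. So C7, C5, C4 and O8 make a chain of four atoms with two double bonds. The other partner is `C1[CH:1]=[CH:9]1`, a ring of three carbons with one double bond, C1-C9, and one methylene opposite it.

The product is `Cl[C:5]1=[CH:4][O:8][C@H:9]2C[C@H:1]2[CH2:7]1`. I read the changes off it. C7-C1 forms. O8-C9 forms. C5-C4 rises to a double bond. C7-C5 drops to a single bond, and C4-O8 drops to a single bond. C1-C9 drops to a single bond and stays as the edge shared by both rings of the product. The reacting atoms form a ring of six atoms at the transition state, and the arrangement is endo.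

Now, what would one expect from the structures alone? The forecaster reasoned that the chlorine pulls electron density out of the four-atom chain and makes it a good acceptor toward the three-membered alkene. It thought that opening the ring's double bond pays back a lot of energy, so the barrier should stay moderate. The forecaster argued that the carbon-carbon contact is the stronger interaction, so that bond should run ahead of the carbon-oxygen one. It reasoned that such a strong release of energy should put the saddle point early on the path. The forecaster pictured no resting place after the saddle point, so the closure should run in a single stage.

Time to walk the path. I fix my terms before anything else: bond orders are Wiberg bond orders in the IAO basis and charges are IAO charges. I also need a convention for energies: unless something else is named, an energy here is an electronic energy at B3LYP-D3(BJ)/def2-SVP in the gas phase, and a barrier is counted from the complex of the two partners.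

I look at the two new contacts on the way up: at 25% of the stretch of the path in which the bonds change the electronic energy at B3LYP-D3(BJ)/def2-SVP in the gas phase is 8.4 kcal/mol above the complex of the two partners, with C7-C1 at 2.30 Å (bond order 0.22), O8-C9 at 2.39 Å (0.13).

How high does it go? The top of the path corresponds to a barrier of 9.6 kcal/mol in electronic energy above the complex of the two partners at B3LYP-D3(BJ)/def2-SVP in the gas phase. On the same geometries a second method yields a barrier of 14.2 kcal/mol in electronic energy above the complex of the two partners at ωB97M-V/def2-TZVP//B3LYP-D3(BJ)/def2-SVP in the gas phase. As for the height, the blind forecast of 15.0 kcal/mol for the barrier in electronic energy above the complex of the two partners at B3LYP-D3(BJ)/def2-SVP in the gas phase came out 5.4 kcal/mol too high.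

Where does that top lie? The transition state lies at 36% of the stretch of the path in which the bonds change. On its position, the blind forecast that the transition state would be early holds: judged by how far the bond changes have come, the transition state is early.

Now I go past the top and check the same two contacts again: at 75% of the stretch of the path in which the bonds change the electronic energy at B3LYP-D3(BJ)/def2-SVP in the gas phase is 14.0 kcal/mol below the complex of the two partners, with C7-C1 at 1.62 Å (bond order 0.91), O8-C9 at 1.92 Å (0.64).

Which contact moves when? C7-C1 reaches half of its change at 43% of the stretch of the path in which the bonds change, and O8-C9 reaches half of its change at 61% of that stretch. The sequence: the blind forecast that C7-C1 would change before O8-C9 along the path holds: along the path O8-C9 lags behind C7-C1.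

One question is left, the shape of the path. The forecast that the path would run in one stage holds: the path has a single stage.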